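`C[C@H]1C[N:7]([CH3:1])[C:6]1=[O:3]`

A methyl group, with carbon C1, sits on the ring nitrogen N7, and the adjacent ring carbon C6 bears the carbonyl oxygen O3: `C[C@H]1C[N:7]([CH3:1])[C:6]1=[O:3]>>C[C@H]1C[N:7]=[C:6]1[O:3][CH3:1]`. The steps classed with this one are steps that start from one molecule, taken from two public data sets and computed anew; they share one pattern of bonds with it: a carbon-oxygen bond forms, a carbon-nitrogen bond breaks, a carbon-nitrogen single bond becomes a double bond and a carbon-oxygen double bond becomes a single bond. For the class it counts which bonds change and which of them share an atom, nothing else in the molecule; no member has more than 10 non-hydrogen atoms.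

The reactant is a lactam whose ring has four atoms, one nitrogen and three carbons. N7 bears no hydrogen: its three neighbours are C1, C6 and the ring methylene carbon. C6 likewise bears no hydrogen: it is bonded to N7, to O3 and to the ring carbon that carries a second methyl group and a stereocentre. C1 has three hydrogens, and N7 is its one neighbour among the heavier atoms. In this step the N7-C1 bond breaks and the new C1-O3 bond forms, so the methyl group passes from nitrogen to oxygen within the one molecule. The C6-O3 bond drops to a single bond, and the N7-C6 bond rises to a double bond. At the saddle point the reacting atoms C1, N7, C6 and O3 form a ring of four atoms. New in the product `[CH3:1][O:3][C:6]1=[N:7]C[C@@H]1C` are a methoxy group on C6 and a ring nitrogen N7 with two neighbours, a cyclic imidate.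

Electronic energies in the gas phase, barriers from the minimum at the reactant end of the path; both levels on geometries from B3LYP-D3(BJ)/def2-SVP. This step's barrier reads 85.3 kcal/mol at B3LYP-D3(BJ)/def2-SVP and 85.8 kcal/mol at ωB97M-V/def2-TZVP, a move by +0.5 kcal/mol. Over 122 steps of the class, computed alike, that change has a median of -1.3 kcal/mol; its middle eight tenths run from -2.6 kcal/mol to +2.0 kcal/mol: this step lies inside that span. The class moves by -1.3 kcal/mol in the median, by less than its allowance; on a single step the median may help or not; for a next step of this class computed alike, add the class's median to its barrier at B3LYP-D3(BJ)/def2-SVP and allow 3.3 kcal/mol either way for the barrier at ωB97M-V/def2-TZVP: eight of ten or more of the counted steps lay inside. This step's own barriers, 85.3 kcal/mol at B3LYP-D3(BJ)/def2-SVP and 85.8 kcal/mol at ωB97M-V/def2-TZVP, differ by 0.5 kcal/mol; adding the median gives 84.0 kcal/mol and leaves 1.8 kcal/mol: within the allowance; for this one step adding the median widens the miss. This step is one of the 122 steps counted.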